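`C/[N:4]=[N+:5](\C)[N-:8]C(=O)C(F)(F)F.C/[CH:7]=[CH:2]/OC(F)(F)F`

Two groups stand out on these partners, and both carry fluorine: a trifluoroacetyl group on N8 of the azimine and a trifluoromethoxy group on C2 of the alkene. The reaction as drawn is `C/[N:4]=[N+:5](\C)[N-:8]C(=O)C(F)(F)F.C/[CH:7]=[CH:2]/OC(F)(F)F>>C[N:4]1[N:5](C)[N:8](C(=O)C(F)(F)F)[C@H:7](C)[C@H:2]1OC(F)(F)F`.

As drawn, from left to right, this step is a 1,3-dipolar cycloaddition of an azimine to an alkene.

The azimine is a chain of three nitrogens, N4, N5 and N8. N4 carries a methyl group and is double-bonded to N5. N5 carries the second methyl group and the formal positive charge. N8 carries the formal negative charge, and the trifluoroacetyl group is attached to it through the carbonyl carbon. On the alkene, C7 carries a methyl group and a hydrogen, while C2 carries a hydrogen and the trifluoromethoxy group, attached through its oxygen. As drawn, the methyl and trifluoromethoxy groups stand trans across the double bond.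

N4 and N8 are the ends of the dipole, and C2 and C7 are the ends of the alkene. Two bonds form: N4-C2 links the methyl-bearing end of the dipole to the oxygen-bearing carbon, and N8-C7 links the acyl-bearing nitrogen to the methyl-bearing carbon. N4-N5 drops to a single bond, and C2-C7 drops to a single bond. The product is a five-membered ring of three adjacent nitrogens and two carbons, with no formal charge on N5 or N8. At the saddle point the five reacting atoms form a ring, and the arrangement is endo, with the methyl group on the alkene as the reference group.

In this class two molecules meet at the saddle point; its barriers here are measured from the separated molecules, at B3LYP-D3(BJ)/def2-SVP, on that level's own geometries and harmonic frequencies, each gas ideal at 1 atm, 298.15 K. A free energy of activation holds more than the electronic barrier: the changes in zero-point energy and thermal enthalpy, and the entropy change times minus the temperature. A correction of +16.5 kcal/mol leads from this step's barrier of 6.8 kcal/mol in electronic energy to 23.3 kcal/mol in free energy. The entropy term alone comes to +15.9 kcal/mol: at the saddle point two molecules move as one unit, and free motion has turned into vibration. 198 steps of the class are counted: their median correction is +15.4 kcal/mol, and four of five run from +14.1 kcal/mol to +16.4 kcal/mol; this step's correction lies over that range. The rule to carry over: electronic barrier plus 15.4 kcal/mol gives the barrier in free energy, within 1.3 kcal/mol for at least four in five counted steps. For this step the sum is 22.2 kcal/mol, the computed barrier 23.3 kcal/mol: a gap of 1.1 kcal/mol, inside the margin; the margin is the longer of that range's two sides from the median, so a step beyond the end nearer the median can still lie inside it. This step's electronic barrier is better taken from ωB97M-V/def2-TZVP, which on the same geometries gives 15.5 kcal/mol.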